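Exam question: `C/[N+:7]([O-:4])=[CH:1]/c1cccc(Cl)c1` and `c1coc([C:5]#[CH:8])c1` can combine in two ways, and the task is to say which bonds each way makes, how far they have come at its transition state and how high its barrier is.

Two bonds have to be made: C1 and O4 each join one end of the triple bond between C5 and C8. Nothing in the drawing breaks outright, but C1-N7 drops to a single bond and C5-C8 drops to a double bond. C1 carries a hydrogen and the chlorine-bearing benzene ring. N7 carries a methyl group and a formal positive charge, and O4 carries a formal negative charge. C5 carries the furan ring and C8 a hydrogen.

The fork lies in which end of the triple bond goes where. On the substituted carbon at carbon path, `C/[N+:7]([O-:4])=[CH:1]/c1cccc(Cl)c1.c1coc([C:5]#[CH:8])c1>>C[N:7]1[O:4][CH:8]=[C:5](c2ccco2)[C@@H:1]1c1cccc(Cl)c1`, C1-C5 forms and O4-C8 forms, and the ring of the product runs N7, O4, C8, C5, C1. On the substituted carbon at oxygen path, `C/[N+:7]([O-:4])=[CH:1]/c1cccc(Cl)c1.c1coc([C:5]#[CH:8])c1>>C[N:7]1[O:4][C:5](c2ccco2)=[CH:8][C@@H:1]1c1cccc(Cl)c1`, C1-C8 forms and O4-C5 forms, and the ring runs N7, O4, C5, C8, C1. The same five atoms take part in both; the pairing is what differs. Both products are five-membered rings holding a nitrogen-oxygen bond and one carbon-carbon double bond, with the furan ring on the ring atom next to C1 in the one and next to O4 in the other.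

Three things are open. How long are the two new bonds at each transition state, and how far have they come? How high is each barrier? Which path does the calculation favour?

In each transition state the reacting atoms form a ring of five atoms. Throughout, the bond orders are of Wiberg's kind, in the IAO basis, at B3LYP-D3(BJ)/def2-SVP.

Start with C5 heading for C1 and C8 heading for O4. The optimised structure shows C1-C5 at 2.27 Å and O4-C8 at 1.98 Å at the transition state of the substituted carbon at carbon path. How far have these bonds come? C1-C5 has made 30% of its change in bond order, and O4-C8 has made 35% of its change in bond order.

Now take C8 heading for C1 and C5 heading for O4. Here the optimised structure has C1-C8 at 2.12 Å and O4-C5 at 2.20 Å at the transition state of the substituted carbon at oxygen path. The same question again: C1-C8 has made 38% of its change in bond order, and O4-C5 has made 26% of its change in bond order. As for the position of the saddle points along the reaction, the transition state is early in both paths.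

Now the heights. The level is ωB97M-V/def2-TZVP//B3LYP-D3(BJ)/def2-SVP in the gas phase, the energies are given in electronic energy and a barrier is counted from the separated molecules, unless something else is named. Set side by side, from the substituted carbon at carbon path to the substituted carbon at oxygen path the barrier in electronic energy above the separated molecules at ωB97M-V/def2-TZVP//B3LYP-D3(BJ)/def2-SVP in the gas phase goes up by 3.1 kcal/mol, from 11.9 kcal/mol to 15.0 kcal/mol. In the verdict of the calculation, the substituted carbon at carbon path is favoured over the substituted carbon at oxygen path, of the paths computed.

What do the two ring products show? The reaction energy in electronic energy between the separate, relaxed molecules of the two sides at ωB97M-V/def2-TZVP//B3LYP-D3(BJ)/def2-SVP in the gas phase on the substituted carbon at oxygen path, -48.6 kcal/mol, is higher than that on the substituted carbon at carbon path, -49.8 kcal/mol.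

A second pair of barriers completes the answer: the barrier in electronic energy above the separated molecules at B3LYP-D3(BJ)/def2-SVP in the gas phase on the substituted carbon at oxygen path, 10.8 kcal/mol, is higher than that on the substituted carbon at carbon path, 7.5 kcal/mol.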